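The forecaster judged at first sight that the two ends of the alkene would be very different, electronically and in their surroundings. The step it was looking at is `FC(F)[C:6]#[N+:1][S-:9].C[C:8](C)=[CH:7]c1ncco1>>C[C:8]1(C)[C:6](C(F)F)=[N:1][S:9][C@@H:7]1c1ncco1`. The step drawn here, read from left to right, is a 1,3-dipolar cycloaddition of a nitrile sulfide to an alkene. Partner A is `FC(F)[C:6]#[N+:1][S-:9]`, which bears N1, C6 and S9, and partner B is `C[C:8](C)=[CH:7]c1ncco1`, which bears C7 and C8.

Read from the drawing, N1 sits in the middle of partner A, triple-bonded to C6 and singly bonded to S9. N1 carries the formal positive charge and S9 the formal negative one. C6 also bears the difluoromethyl group. In partner B the double bond joins C8, which bears two methyl groups, to C7, which bears a hydrogen and the oxazole ring. Two bonds form, C6-C8 and S9-C7. C6-N1 drops to a double bond, and C8-C7 drops to a single bond. The drawn product holds a five-membered ring, with sulfur and nitrogen as neighbours in it.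

The forecaster reasoned that the difluoromethyl group should lower the unoccupied orbital of the dipole and make C6 a better electrophile. That should help C6 add to the dimethyl-substituted C8. Against this, the forecaster argued that the two methyl groups on C8 would hinder the approach of C6. The oxazole ring on C7 was thought to delocalize charge as the sulfur approached. The forecaster concluded that these opposing effects should fix the height of the barrier.

For the geometry, the forecaster expected the two new bonds to differ. It expected C6-C8 to be the less developed bond because of the two methyl groups on C8. It thought S9-C7 would be the more advanced bond relative to its final length because a large, soft atom would make it. The forecaster pictured both forming bonds as still stretched and the dipole as only partly bent, and it concluded that the transition state should be central.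

The calculated path comes next. The path has a single stage. For the energies along it, energies are given in free energy (low modes after Grimme, 1 M) at PBE0-D3(BJ)/def2-TZVP//B3LYP-D3(BJ)/def2-SVP in the gas phase, unless something else is named, and a barrier is counted from the complex of the two partners. For the climb to the saddle point, the calculation yields a barrier in free energy (low modes after Grimme, 1 M) above the complex of the two partners at PBE0-D3(BJ)/def2-TZVP//B3LYP-D3(BJ)/def2-SVP in the gas phase that comes to 12.7 kcal/mol. The blind forecast of 18.0 kcal/mol for the barrier in free energy (low modes after Grimme, 1 M) above the complex of the two partners at PBE0-D3(BJ)/def2-TZVP//B3LYP-D3(BJ)/def2-SVP in the gas phase lies 5.3 kcal/mol over the calculated value. The overall step comes with a -40.2 kcal/mol reaction energy in free energy (low modes after Grimme, 1 M) between the minima at the two ends of the path at PBE0-D3(BJ)/def2-TZVP//B3LYP-D3(BJ)/def2-SVP in the gas phase.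

The geometry of the saddle point has C6-C8 measuring 2.22 Å at the transition state. The forecast of 2.35 Å for C6-C8 is 0.13 Å longer than the calculated value and counts as a hit. The sulfur end of the forming ring shows S9-C7 measuring 2.92 Å. The forecast of 2.45 Å for S9-C7 is 0.47 Å shorter than the calculated value. The closed ring has C6-C8 measuring 1.53 Å at the product end of the path, beside S9-C7 measuring 1.88 Å.

Among the frontier orbitals of the two partners, the gap from the HOMO of partner B to the LUMO of partner A at B3LYP-D3(BJ)/def2-SVP, 4.5 eV, is smaller than the gap from the HOMO of partner A to the LUMO of partner B at B3LYP-D3(BJ)/def2-SVP, 5.6 eV. For the electron distribution and the bonds, by bond order is meant the Wiberg bond order in the IAO basis, by charge the IAO charge, at B3LYP-D3(BJ)/def2-SVP. Across the saddle point, partner A has taken up 0.05 e of charge at the transition state, and partner B has given up 0.05 e of charge at the transition state. At the sulfur terminus the calculation places S9 with a charge of -0.03 e at the reactant end of the path beside S9 with a charge of 0.05 e at the transition state. Its partner atom in the new bond has C7 with a charge of -0.20 e at the reactant end of the path, paired with C7 with a charge of -0.17 e at the transition state.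

The two new bonds appear with a bond order of 0.29 for C6-C8 and a bond order of 0.19 for S9-C7. Beside them stand a bond order of 2.12 for C6-N1 and a bond order of 1.50 for C8-C7. C6-C8 has made 30% of its change in bond order, and S9-C7 has made 20% of its change in bond order. The two forming bonds have made 25% of their change in bond order on average. Along the path S9-C7 lags behind C6-C8. The forecaster's guess that S9-C7 would be the more advanced bond does not hold. On the look of the saddle point, the blind forecast that the transition state would be central does not hold: this is an early transition state.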